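What sits on the reacting atoms of `CC(C)N=[C:8]=[N:9]C.[O:4]=[CH:5][OH:1]>>CC(C)/N=[C:8](/[NH:9]C)[O:4][CH:5]=[O:1]`? On the left stand two molecules. The carbodiimide `C[N:9]=[C:8]=NC(C)C` has C8 as its central carbon, a methyl group on N9 and an isopropyl group on the other nitrogen. Formic acid `[O:4]=[CH:5][OH:1]` has one hydrogen on C5, a doubly bonded oxygen in O4 and a hydroxyl oxygen in O1, which holds H1.

The step drawn here, read from left to right, is an addition of a carboxylic acid to a carbodiimide over a ring of six, giving the O-acylisourea.

Which bonds are new on the product side? N9-H1 forms, which puts a hydrogen on the nitrogen that bears the methyl group. C8-O4 forms, which joins the two molecules through the oxygen that was doubly bonded to C5.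

Which bond is gone? O1-H1 breaks, leaving O1 bonded to C5 alone.

What becomes of the bonds that stay between the same atoms? C5-O1 rises to a double bond. O4-C5 drops to a single bond. N9-C8 drops to a single bond.

What stands on the product side? One molecule, `C[NH:9]/[C:8](=N/C(C)C)[O:4][CH:5]=[O:1]`, in which C5 with its hydrogen is a formyl group on O4. All three molecules are drawn neutral.

Geometries, harmonic frequencies and energies are all computed at B3LYP-D3(BJ)/def2-SVP in the gas phase; for both reaction energies the reactant side's energy is taken off the product side's: a difference between the separate, relaxed molecules of the two sides; in this class two molecules become one.

The electronic reaction energy of this step, -20.5 kcal/mol, becomes -17.6 kcal/mol with zero-point energy: the correction amounts to +2.9 kcal/mol.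

Zero-point energy is what vibrations hold even at absolute zero, and the correction is its change from the reactant side to the product side; where two molecules join, part of their translation and rotation turns into new vibrations, which add to the product side's zero-point energy.

Taking every class together, over 30,156 computed steps in which two molecules become one, none larger than 28 non-hydrogen atoms, the median of the corrections is +4.5 kcal/mol and four in five fall between +3.4 kcal/mol and +5.6 kcal/mol; a step of an unknown class can go by the rule by the count of molecules: add 4.5 kcal/mol to its electronic reaction energy, with a margin of 1.1 kcal/mol. That count is mostly of cycloadditions, though, and a whole class of any kind can lie outside its margin.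

In this class by itself 71 steps are counted: a median correction of +2.7 kcal/mol, with four in five from +2.5 kcal/mol to +3.0 kcal/mol; this step's own correction lies inside that range.

The class's rule gives a further step's reaction energy with zero-point energy as its electronic reaction energy plus 2.7 kcal/mol, and its margin is 0.3 kcal/mol, and at least four in five of the counted corrections lie that near the median; neither margin says how accurate a reaction energy is at this level: each measures the spread of the correction.

Worked on this step, the rule by the count of molecules gives -16.0 kcal/mol; the calculation has -17.6 kcal/mol; the two lie 1.6 kcal/mol apart, outside the count's margin of 1.1 kcal/mol.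

Worked with the class's median, -20.5 kcal/mol plus 2.7 kcal/mol comes to -17.8 kcal/mol, which lies 0.2 kcal/mol from the computed -17.6 kcal/mol, inside the class's margin of 0.3 kcal/mol; here the class's rule comes nearer.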